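Which bonds have to be made and broken in `C[S@:6](=[O:2])[CH2:8][CH2:5]c1ccccn1>>C[S:6][OH:2].c1ccc([CH:5]=[CH2:8])nc1`, and what do two kinds of calculation give for its barrier?

Three bonds are on the list of breaking and making: H5-O2 has to form, and H5-C5 and C8-S6 have to break. The step drawn here, read from left to right, is a sulfoxide syn elimination.

Take the reactant as it is drawn. It is one neutral molecule, a sulfoxide with a defined configuration at S6. Three groups are drawn on S6: a methyl group, O2 with a double bond to sulfur, and the methylene carbon C8. O2 bears no hydrogen. C8 bears two hydrogens and is joined to a second methylene carbon, C5. C5 also bears two hydrogens, of which H5 is the one that reacts, and it is attached to a six-membered pyridine ring at the ring carbon next to the nitrogen. That places the hydrogen H5 two carbons away from S6, on the carbon that holds the ring.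

No second reactant appears in the drawing: one molecule goes in and two come out. The methyl group on S6 and the pyridine ring are drawn alike on both sides. In the small product, S6 bears the methyl group and O2, S6-O2 drops to a single bond, and O2 now bears the former H5 as a hydroxyl group. In the other product, C5-C8 rises to a double bond, and the pyridine ring now bears a vinyl group, with C8 as its methylene end.

On geometries from B3LYP-D3(BJ)/def2-SVP throughout: electronic energies in the gas phase, with barriers from the reactant at its lowest located minimum. At B3LYP-D3(BJ)/def2-SVP this step's barrier is 21.6 kcal/mol, at ωB97M-V/def2-TZVP 32.3 kcal/mol: a move by +10.7 kcal/mol. Among the 62 steps of its class computed alike the median move is +12.1 kcal/mol; between +10.2 kcal/mol and +13.9 kcal/mol lie eight of ten: this step lies inside that span. Add the class's median to a barrier at B3LYP-D3(BJ)/def2-SVP: in eight of ten or more of these steps the sum lay within 1.9 kcal/mol of the barrier at ωB97M-V/def2-TZVP; on a next step of the class allow for as much. This step's own sum, 33.7 kcal/mol, misses its barrier at ωB97M-V/def2-TZVP by 1.4 kcal/mol: within the allowance; with nothing added the two barriers lie 10.7 kcal/mol apart; this step is itself among the 62 steps counted.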